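The bonds to be made and broken can be read from the drawn reaction, `CC(C)[C:5]#[CH:7].C1CO[BH:1]O1>>CC(C)[C:5](=[CH2:7])[B:1]1OCCO1`. Two bonds form and one breaks: C5-B1 forms, C7-H1 forms and B1-H1 breaks. C5-C7, a triple bond on the left, is drawn as a double bond on the right. The step drawn here, read from left to right, is a hydroboration of an alkyne by a free monomeric borane, boron and hydrogen adding to one side over four centres. The isopropyl group stands on C5, and C7 carries one hydrogen on the left and, with the former H1, two on the right. In the borane, the ring holds five atoms: two oxygen atoms, two carbon atoms and the boron between the oxygens. H1 starts on B1 and ends on C7, and B1 ends on C5, so boron and hydrogen end on the two different carbons of the former triple bond.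

How high is the saddle point that links these two sides? Is that height one number, or does it move with the level of theory on unchanged structures? And where does the step end?

Before any number, the reference has to be stated: energies are given in electronic energy at ωB97M-V/def2-TZVP//B3LYP-D3(BJ)/def2-SVP in the gas phase and a barrier is counted from the separated molecules, unless something else is named. For this step the calculation finds a 33.2 kcal/mol barrier above the separated molecules, in electronic energy at ωB97M-V/def2-TZVP//B3LYP-D3(BJ)/def2-SVP in the gas phase. The same question can be put to other levels with the structures held fixed. Side by side, one set of structures, the saddle point and the minima on both sides as optimised at B3LYP-D3(BJ)/def2-SVP, gives a barrier in electronic energy above the separated molecules in the gas phase of 30.0 kcal/mol at B3LYP-D3(BJ)/def2-SVP, 36.2 kcal/mol at B3LYP-D3(BJ)/def2-TZVP, 33.9 kcal/mol at M06-2X/def2-TZVP, 33.0 kcal/mol at ωB97X-D/6-311+G(d,p) and 33.2 kcal/mol at ωB97M-V/def2-TZVP. Each of these can be set against the level on which the geometries were optimised. Staying with the same functional, in electronic energy in the gas phase, the change from B3LYP-D3(BJ)/def2-SVP to B3LYP-D3(BJ)/def2-TZVP//B3LYP-D3(BJ)/def2-SVP raises the barrier, counted from the separated molecules, by 6.2 kcal/mol. For a second comparison, in electronic energy in the gas phase, the change from B3LYP-D3(BJ)/def2-SVP to M06-2X/def2-TZVP//B3LYP-D3(BJ)/def2-SVP raises the barrier, counted from the separated molecules, by 3.9 kcal/mol. For a third, in electronic energy in the gas phase, the change from B3LYP-D3(BJ)/def2-SVP to ωB97X-D/6-311+G(d,p)//B3LYP-D3(BJ)/def2-SVP raises the barrier, counted from the separated molecules, by 3.0 kcal/mol.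

That leaves the other end of the path, the product `[CH2:7]=[C:5]([B:1]1OCCO1)C(C)C`, with C5 bonded to boron, to the isopropyl group and doubly to C7. The step has a reaction energy of -44.4 kcal/mol between the minima at the two ends of the path, in electronic energy at B3LYP-D3(BJ)/def2-SVP in the gas phase. The step shows a reaction energy of -42.6 kcal/mol between the minima at the two ends of the path, in electronic energy at ωB97M-V/def2-TZVP//B3LYP-D3(BJ)/def2-SVP in the gas phase.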